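Look first at the bonds that change in this gold step: `[Au+:1]<-1(<-[P:6](C(C)C)(C(C)C)C(C)C)<-[C:7](#[C:4]1C)c1c(c(C(=[O:5])NNc2ccc(OC)cc2)c(F)cc1)[NH2:3]>>[Au:1]([C:7]1=[C:4]([NH2+:3]c2c1ccc(F)c2C(=[O:5])NNc1ccc(cc1)OC)C)<-[P:6](C(C)C)(C(C)C)C(C)C`. In the drawing C4-N3 forms, and Au1-C4 breaks. Both energies and geometries stem from OrbMol v2, which is a neural network potential. At the start Au1 carries triisopropylphosphine, and the alkyne C7-C4 sits side-on on the same metal, with an aryl ring on C7 and a methyl group on C4. That aryl ring carries the amine N3 on the carbon beside the alkyne, and the next ring carbon carries an amide carbonyl with O5. The step is the closure of a five-membered ring by a neighbouring heteroatom on a gold-bound alkyne. The system bears a single positive charge in all, with no counterion.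

The forecaster had the drawing, the kind of step, the method and a note on the starting form, but no number. The forecaster pictured the metal holding C7 firmly and C4 loosely, which left C4 open to attack by N3. The phosphine at P6 was taken as a strong donor that tempered the gold-alkyne unit and acted mainly through its electrons. The forecaster judged N3 a weak nucleophile, its lone pair spread into the ring and drawn on by the carbonyl at O5, and reasoned that the endo closure forced an awkward approach on a strained tether. Against that, the methyl group on C4 helped carry positive charge, and an ion that was already a cation had to separate no charge, so the forecaster settled on a moderate barrier. The forecaster reasoned that the end form offered a strong gold bond at C7 and a new carbon-nitrogen bond, while the acidic ammonium at N3 cost something and its hydrogen bond to O5 won part of that back, which pointed to moderate exothermicity. The saddle point was pictured as early to central, with gold slipping toward C7.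

Now the calculation. C4-N3 is 2.29 Å at the saddle and 1.50 Å at the end. The guess of 2.00 Å for C4-N3 in the transition state proved 0.29 Å too short. Au1-C4 reads 2.72 Å at the transition state, against 2.28 Å at the start and 3.06 Å at the end. For Au1-C4 at the saddle point the forecast was 2.65 Å, 0.07 Å too short. Au1-C7 is 2.27 Å at the start, 2.11 Å at the saddle point and 2.07 Å at the end, and C7-C4 stands at 1.26 Å at the transition state, against 1.23 Å at the start and 1.34 Å at the end. At the start the angle Au1-C7-C4 is 75°, at the saddle point 104°, at the end 127°, and the angle P6-Au1-C7 is 176° at the saddle and 180° at the end. The distance H3···O5 moves from 1.8 Å through 1.9 Å in the transition state to 2.3 Å. OrbMol v2 was fitted to ωB97M-V/def2-TZVPD; a small network taught at this level on like steps corrected the electronic energies. Zero-point energy is left out of the electronic energies. Values are gas-phase electronic energy, measured from the starting form. The step has a barrier of 12.4 kcal/mol. A single initial conformer underlies the barrier. The guess of 14.0 kcal/mol for the barrier came out 1.6 kcal/mol too high. The end lies 13.4 kcal/mol below the start, and the end form faces a return barrier of 25.8 kcal/mol. For end minus start the forecast came to -11.0 kcal/mol, 2.4 kcal/mol too high.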